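`c1ccc([N+:1](=[CH2:5])[O-:8])cc1.CO[CH:6]=[CH2:2]>>CO[C@@H:6]1[CH2:5][N:1](c2ccccc2)[O:8][CH2:2]1`

`COC(=O)C[N+:1](=[CH2:5])[O-:8].CO[CH:6]=[CH2:2]>>COC(=O)C[N:1]1[CH2:5][C@@H:6](OC)[CH2:2][O:8]1`

Each of the two reactions drawn here, read from left to right, is a 1,3-dipolar cycloaddition of a nitrone to an alkene.

One group on one atom separates the two structures: N1 carries a phenyl ring in the phenyl member and a methylene bearing a methyl ester in the (methoxycarbonyl)methyl member. The rest of the drawing is common to both. Each nitrone has the three-atom chain C5, N1, O8: C5 is a methylene end double-bonded to N1, N1 bears the formal positive charge, and O8 bears the formal negative charge. The partner in both members is methyl vinyl ether, whose double bond joins C6, the carbon that holds the methoxy group, to the unsubstituted methylene end C2. Two bonds form, C5-C6 and O8-C2, and no bond breaks as drawn. C5-N1 drops to a single bond, and so does C6-C2. The formal charges on N1 and O8 are gone in the product. The varied group stands directly on N1, the middle atom of the chain, which takes no new bond itself and stays in the ring. The group's own atoms form and break nothing. Each product is an isoxazolidine, a saturated ring of five atoms running N1, C5, C6, C2, O8, with the methoxy group on C6 and the varied group still on N1.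

Two barriers that lie 1.0 kcal/mol or less apart count as too close to call; each structure is the one optimised in the gas phase, with the solvent model added by a single-point calculation; the two barriers have the same kind of zero: the separated molecules; the kind of energy and the level stay the same throughout: electronic energy, at B3LYP-D3(BJ)/def2-SVP. The members are compared by their exo transition states, and the endo ones are left out.

For the phenyl member the barrier in the gas phase is 10.1 kcal/mol, for the (methoxycarbonyl)methyl member it is 12.1 kcal/mol; the gap is 2.0 kcal/mol, and the lower barrier is the phenyl member's.

In a conductor-like polarizable continuum model of acetonitrile, the phenyl member has a barrier of 12.9 kcal/mol and the (methoxycarbonyl)methyl member one of 15.9 kcal/mol; the gap is 3.0 kcal/mol, and the lower barrier is the phenyl member's.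

With the change of medium the phenyl member's barrier moves by +2.8 kcal/mol and the (methoxycarbonyl)methyl member's by +3.8 kcal/mol; taken as the (methoxycarbonyl)methyl member's barrier less the phenyl member's, the gap is +2.0 kcal/mol in the gas phase and +3.0 kcal/mol in the conductor-like model of acetonitrile, a move of 1.0 kcal/mol.

With 348 pairs of 443 reactions of this class counted, by size, the median move is 3.1 kcal/mol for a barrier and 0.5 kcal/mol for a gap, and eight gaps of ten move by 1.0 kcal/mol or less; 252 of the pairs have a gap that is called in the gas phase: in the conductor-like model of acetonitrile the order is kept in 222 of these, turned round in 2 and too close to call in 28; this pair is among those counted.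

Should a further pair of this class come up, carry the gap over from the gas phase to the conductor-like model of acetonitrile unchanged and allow 1.0 kcal/mol, which covers eight cases of ten; against a gap's 0.5 kcal/mol, a barrier's own median move is 3.1 kcal/mol: twice as much or more; these numbers leave aside how near the continuum model comes to the truth.

For this pair the gap's move is 1.0 kcal/mol: within the 1.0 kcal/mol that covers eight cases of ten; and the order stands: the lower barrier is the phenyl member's in the gas phase and in the conductor-like model of acetonitrile.

How often such an estimate holds was counted on some computed cases of the class; for further cases it may hold less often.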